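`FC(F)(F)[C:9]#[N+:1][CH-:8][C:5]1=[C:4]([CH3:10])CCCC1`

The bonds to be made and broken are H10-C9 and H10-C10, and you read them straight off the drawing: `FC(F)(F)[C:9]#[N+:1][CH-:8][C:5]1=[C:4]([CH3:10])CCCC1>>FC(F)(F)/[CH:9]=[N:1]/[CH:8]=[C:5]1/CCCC[C:4]1=[CH2:10]`.

As drawn, from left to right, this step is a [1,6] shift of hydrogen from a methyl group, cis to the dipole on the far carbon of the vinyl group, to the nitrile carbon of a C-vinyl nitrile ylide, giving a 2-azatriene.

What do you see in the reactant? N1 stands between C8 and C9, with a positive formal charge on N1 and a negative one on C8. C9 is triply bonded to N1 and bears a trifluoromethyl group. C8 carries one hydrogen and is joined to C5. C5 and C4 are the double-bonded pair of a six-membered carbocycle, whose other four members are methylene groups. C4 bears the methyl carbon C10, and H10 is one of its three hydrogens.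

And the product? It has no formal charges. The former H10 stands on C9, and the triple bond at C9 is drawn as a double bond. What changes along the carbon chain from C10 to C8? C10-C4 rises to a double bond, which leaves C10 as a methylene end. C4-C5 drops to a single bond. C5-C8 rises to a double bond.

The structures are the gas-phase ones throughout, and a solvent model is laid on them in single-point calculations; one level serves throughout, B3LYP-D3(BJ)/def2-SVP, and the energies are electronic; every barrier is taken from the reactant at its lowest located minimum. This step has a barrier of 14.8 kcal/mol in the gas phase and one of 15.8 kcal/mol in a conductor-like polarizable continuum model of toluene; that makes a shift of +1.0 kcal/mol. With 166 steps of this class counted, the median of the shifts is +0.6 kcal/mol, and +0.4 kcal/mol to +0.8 kcal/mol is the span of eight in ten; this step is one of the counted; it lies above that span. As for a further step of this class, the estimate of the barrier in the conductor-like model of toluene is the value in the gas phase plus 0.6 kcal/mol; that estimate has a margin of 0.2 kcal/mol, the farthest that the span runs from its median; the margin tells how well the one medium's barrier can stand in for the other's, nothing on the continuum model's accuracy. On the present step 14.8 kcal/mol plus 0.6 kcal/mol comes out at 15.4 kcal/mol, beside 15.8 kcal/mol computed in the conductor-like model of toluene, a distance of 0.4 kcal/mol, outside the margin; with nothing added the gap would be 1.0 kcal/mol.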